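`C[N:9]=[N+:7]=[N-:2].COC(=O)[C:5](OC(C)=O)=[CH2:6]`

The bonds to make are N9-C6 and N2-C5 in `C[N:9]=[N+:7]=[N-:2].COC(=O)[C:5](OC(C)=O)=[CH2:6]>>COC(=O)[C@@:5]1(OC(C)=O)[N:2]=[N:7][N:9](C)[CH2:6]1`. C6-C5 and N7-N9 each drop to a single bond. Nothing has to be broken outright: every link already drawn between two atoms stays in place.

Take the partners one at a time. The azide `C[N:9]=[N+:7]=[N-:2]` is a chain of three nitrogens. The methyl group sits on N9, the central N7 carries the formal plus charge, and N2, the end nitrogen with nothing else on it, carries the formal minus charge. The alkene `[CH2:6]=[C:5](OC(C)=O)C(=O)OC` has two carbons that differ from each other. C6 is a plain methylene end with two hydrogens. C5 carries two groups: the methyl ester group, joined through its carbonyl carbon, and the acetoxy group, joined through oxygen.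

Which end goes where is the thing to read off the drawing. N9, the nitrogen with the methyl group, bonds to the methylene end C6. N2 bonds to C5, the carbon with the two groups on it. The chain of three nitrogens stays intact, and both of its ends take a new partner.

The product `COC(=O)[C@:5]1(OC(C)=O)[CH2:6][N:9](C)[N:7]=[N:2]1` is a five-membered ring of three nitrogens and two carbons. Going round it, the atoms run C5, N2, N7, N9, C6 and back to C5. N2 and N7 are drawn with a double bond between them. N9 still carries its methyl group and is now a neutral nitrogen, and the formal charges of the azide are gone. C6 keeps its two hydrogens. C5 is a stereocentre with four different substituents: the ester group, the acetoxy group, N2 and C6.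

Both new bonds belong to the same step, so there is one saddle point to ask about. How high is the barrier to reach it?

Each number in a solvent rests on single points at the gas-phase geometries, in electronic energy at B3LYP-D3(BJ)/def2-SVP, and is set against the gas phase; the barrier is counted from the complex of the two partners; up to 0.5 kcal/mol counts as about the same. The calculation gives this step a barrier of 18.0 kcal/mol in the gas phase. In the conductor-like model acetonitrile raises the barrier by 0.1 kcal/mol and toluene leaves it unchanged to the tenth of a kcal/mol: both count as about the same as in the gas phase. In SMD acetonitrile lowers the barrier by 0.1 kcal/mol and toluene lowers it by 0.4 kcal/mol: both count as about the same as in the gas phase. Which of the two continuum models is used, the conductor-like one or SMD, moves the barrier by no more than 0.5 kcal/mol for either solvent. By charge is meant the IAO charge. The labelled atoms are the three azide nitrogens N9, N7 and N2 and the two alkene carbons C5 and C6; at them N9-C6 and N2-C5 form, C6-C5 and N7-N9 each drop to a single bond, and N7-N2 is drawn as a double bond on both sides of the arrow. The labelled atoms bear 0.38 e less charge, whatever its sign, at the transition state than at the reactant end of the path. In every 100 steps computed alike whose labelled atoms bear over 0.10 e less charge, signs aside, at the transition state, acetonitrile in the conductor-like model lowers the barrier in 31, raises it in 34 and leaves it about the same in 35: this step belongs to the 35 with about the same barrier; in SMD acetonitrile leaves this step's barrier about the same.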